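Start with what the drawings show. The first molecule, `[H]/[N:8]=[C:1](/C)O`, has a carbon-nitrogen double bond between C1 and N8. C1 carries a methyl group and a hydroxy group, and N8 carries one hydrogen. The second molecule, `C[CH:9](C)[CH3:6]`, is a saturated hydrocarbon. Its carbon C9 bears three methyl groups and the hydrogen H9, and C6 is one of those methyl carbons, with H6 on it. The products are `C=C(C)C` and `CC(N)O`.

Two hydrogens change owners. C1-H9 forms and N8-H6 forms. H9-C9 breaks and H6-C6 breaks. C9-C6 rises to a double bond, and C1-N8 drops to a single bond. At the transition state the reacting atoms form a ring of six atoms.

What would one expect from the drawings alone? The forecaster reasoned that taking two hydrogens off a saturated hydrocarbon costs more than saturating the carbon-nitrogen double bond pays back. It therefore expected a late transition state, and it expected the barrier to be a large one. The forecaster thought that H9 would travel with hydride character and that the carbon with three methyl groups should let it go readily. It reasoned that C1 would accept this hydrogen only once the hydrocarbon had become cation-like, so that H9-C9 should change before C1-H9. The forecaster pictured no possible intermediate, so the path should run in one stage.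

Now to the path itself, with two conventions to fix beforehand. On energies: unless something else is named, an energy here is an electronic energy at B3LYP-D3(BJ)/def2-SVP in the gas phase, and a barrier is counted from the complex of the two partners. On bonds: by bond order is meant the Wiberg bond order in the IAO basis.

The place to look near the reactant end is the two hydrogens and the four atoms they sit between. There, at 1% of the stretch of the path in which the bonds change the electronic energy at B3LYP-D3(BJ)/def2-SVP in the gas phase is 17.7 kcal/mol above the complex of the two partners, with C1-H9 at 1.83 Å (bond order 0.05), N8-H6 at 1.91 Å (0.05), H9-C9 at 1.08 Å (0.89), H6-C6 at 1.10 Å (0.91).

Next, look at the two travelling hydrogens again, this time near the top of the path. In the calculation, at 51% of that stretch the energy is 54.9 kcal/mol, with C1-H9 at 1.41 Å (bond order 0.39), N8-H6 at 1.26 Å (0.50), H9-C9 at 1.30 Å (0.53), H6-C6 at 1.43 Å (0.43).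

Where is the top exactly? The computed path answers that the transition state lies at 53% of the stretch of the path in which the bonds change. On the position of that top, the blind forecast that the transition state would be late does not hold: judged by how far the bond changes have come, the transition state is central.

How do the bond changes spread over the path? For the pair at carbon, H9-C9 is half changed at 54% of the stretch of the path in which the bonds change, and C1-H9 is half changed at 54% of that stretch. For the pair on the nitrogen side, H6-C6 is half changed at 49% of that stretch, and N8-H6 is half changed at 49% of that stretch. Now the sequence. The blind forecast that H9-C9 would change before C1-H9 along the path stays open: the calculation does not settle it. As for the overall course, the forecast that the path would run in one stage holds: along the path the bonds change in one stage.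

What remains is the height of the climb. The optimised saddle point stands for a barrier in electronic energy above the complex of the two partners at B3LYP-D3(BJ)/def2-SVP in the gas phase that comes to 55.2 kcal/mol. A second energy evaluation on the same geometry yields a barrier in electronic energy above the complex of the two partners at ωB97M-V/def2-TZVP//B3LYP-D3(BJ)/def2-SVP in the gas phase that comes to 62.8 kcal/mol. The blind forecast of 46.0 kcal/mol for the barrier in electronic energy above the complex of the two partners at B3LYP-D3(BJ)/def2-SVP in the gas phase came out 9.2 kcal/mol too low.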